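Two bonds have to be made in `N#CC[N:9]=[N+:4]=[N-:5].c1coc(C[C:3]#[CH:8])n1>>N#CC[n:9]1[n:4][n:5][cH:8][c:3]1Cc1ncco1`, N9-C3 and N5-C8, and none has to be broken outright. The atoms of N4-N5 and of C3-C8 stay joined from one side of the drawing to the other. The step drawn here, read from left to right, is a 1,3-dipolar cycloaddition of an azide to an alkyne.

On the left stand two partners. In `N#CC[N:9]=[N+:4]=[N-:5]` the chain of three nitrogens runs N9, N4, N5: N9 carries the cyanomethyl group, N4 bears the formal positive charge and N5 the formal negative charge, and N5 is the open end of the chain. In `[CH:8]#[C:3]Cc1ncco1` the triple bond C3-C8 stands at the end of the chain: C8 carries a hydrogen, and C3 carries the methylene group that links it to the oxazole ring. The new bonds pair N9 with C3 and N5 with C8, so the cyanomethyl group and the methylene group end up on neighbouring ring atoms, and the hydrogen stays on C8. The product `N#CC[n:9]1[n:4][n:5][cH:8][c:3]1Cc1ncco1` holds a new five-membered ring, the second such ring in the molecule. Its atoms are N9, N4, N5, C8 and C3, in that order around the ring. C3-C8 lies in that ring, and so does N4-N5. Nothing else changes in the drawing: the cyano group and the oxazole ring stand alike on both sides.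

What follows is electronic energy at B3LYP-D3(BJ)/def2-SVP in the gas phase wherever nothing else is named, with each barrier counted from the complex of the two partners. The bond orders are of Wiberg's kind, in the IAO basis. The atoms to look at on the path are N9 and C3, and N5 and C8, the two pairs that the drawing joins. At 3% of the stretch of the path in which the bonds change the electronic energy at B3LYP-D3(BJ)/def2-SVP in the gas phase is 11.8 kcal/mol above the complex of the two partners, with N9-C3 at 2.47 Å (bond order 0.08), N5-C8 at 2.46 Å (0.09).

Where does the transition state for closing N9-C3 and N5-C8 lie? The transition state comes at 29% of the stretch of the path in which the bonds change. How high is the barrier to forming N9-C3 and N5-C8? The calculation gives a barrier in electronic energy above the complex of the two partners at B3LYP-D3(BJ)/def2-SVP in the gas phase that comes to 17.8 kcal/mol. Beside that value stands a barrier in electronic energy above the complex of the two partners at ωB97M-V/def2-TZVP//B3LYP-D3(BJ)/def2-SVP in the gas phase that comes to 22.6 kcal/mol. How far have N9-C3 and N5-C8 come at the transition state, counted by bond order? The two forming bonds have made 22% of their change in bond order at the transition state, on average: by that measure (under 40% early, over 60% late) it is early; where it lies on the way, in per cent of the stretch, is another measure. The path has a single stage.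

Then look again at the same pairs, N9 with C3 and N5 with C8. At 73% of the stretch of the path in which the bonds change the electronic energy at B3LYP-D3(BJ)/def2-SVP in the gas phase is 21.2 kcal/mol below the complex of the two partners, with N9-C3 at 1.76 Å (bond order 0.85), N5-C8 at 1.62 Å (0.99). From the point at 73% of that stretch the energy has 48.7 kcal/mol yet to fall to the minimum at the product end of the path. The calculation arrives at a -69.9 kcal/mol reaction energy in electronic energy between the minima at the two ends of the path at B3LYP-D3(BJ)/def2-SVP in the gas phase.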